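`C[C@]1(CO)C[C@H:3]2[CH:9]=[CH:7][C@@H:5]1[C:8](=O)[O:1]2`

What becomes of the bonds C5-C8 and C3-O1 in `C[C@]1(CO)C[C@H:3]2[CH:9]=[CH:7][C@@H:5]1[C:8](=O)[O:1]2>>O=[C:8]=[O:1].C[C@]1(CO)C[CH:3]=[CH:9][CH:7]=[CH:5]1`, and what takes their place?

As drawn, from left to right, this step is a retro-Diels-Alder loss of carbon dioxide from the bicyclic adduct of a 2-pyrone and an alkene.

Let us read it from the drawing. The reactant `C[C@]1(CO)C[C@H:3]2[CH:9]=[CH:7][C@@H:5]1[C:8](=O)[O:1]2` is a bicycle: a six-membered carbocycle with a two-atom ester bridge across it. That bridge runs from C5 through the carbonyl carbon C8 and the ester oxygen O1 to C3, and C8 carries the carbonyl oxygen as well. Two bonds break, C5-C8 and C3-O1, and these are the two bonds that tie the bridge to the carbocycle. No bond forms between atoms that were unbonded in the reactant; what is new on the product side is double bonds between atoms already joined. The bridge leaves as carbon dioxide `O=[C:8]=[O:1]`, in which O1-C8 rises to a double bond. The carbocycle becomes the cyclohexadiene `C[C@@]1(CO)[CH:5]=[CH:7][CH:9]=[CH:3]C1`, in which C5-C7 rises to a double bond and C9-C3 rises to a double bond, while C7-C9 drops to a single bond. C3 and C5 are stereocentres in the reactant, and each is a doubly bonded ring carbon with one hydrogen in the product. The ring carbon bonded to C5 bears a methyl and a hydroxymethyl group, and a methylene group links that carbon to C3.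

Each reaction energy is the difference between the separate, relaxed molecules of the two sides: what the product side has, less what the reactant side has; the class is one in which one molecule becomes two; the geometries, the harmonic frequencies and the energies all come from one level, B3LYP-D3(BJ)/def2-SVP in the gas phase.

For this step the calculation gives a reaction energy of -3.8 kcal/mol in electronic energy and of -7.6 kcal/mol with zero-point energy: its correction is -3.8 kcal/mol.

The correction is a change in zero-point energy, the energy that every vibration keeps even at absolute zero: where one molecule splits, some of its vibrations turn into translation and rotation of the two parts, which takes from the product side's zero-point energy.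

Over all 8,144 computed steps in which one molecule becomes two, whatever their class, none larger than 24 non-hydrogen atoms, the median of the corrections is -3.8 kcal/mol and four in five fall between -5.0 kcal/mol and -2.4 kcal/mol; for a step whose class is not counted, that gives: electronic reaction energy less 3.8 kcal/mol, margin 1.4 kcal/mol.

Counting this class alone, 384 steps give a median correction of -3.6 kcal/mol, four in five between -3.8 kcal/mol and -3.1 kcal/mol; this step lies at the lower end of that range.

For a further step of the class: take 3.6 kcal/mol off its electronic reaction energy to obtain the one with zero-point energy; margin 0.5 kcal/mol (how far that range reaches from its median); both margins are on the correction between the two kinds of energy, neither on the level's own error.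

For this step the coarser estimate, -7.6 kcal/mol, meets the computed value to the tenth.

Worked with the class's median, -3.8 kcal/mol less 3.6 kcal/mol comes to -7.4 kcal/mol, 0.2 kcal/mol from the computed -7.6 kcal/mol, inside the class's margin of 0.5 kcal/mol; here the coarser rule comes nearer.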